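`CC(=O)[C@@H:6]1C[N:4]1[CH3:8]`

Three bonds carry this step. C8-H8 breaks, C6-H6 breaks, and H8-H6 forms. The starting material is `CC(=O)[C@@H]1CN1C`, with labels `CC(=O)[C@@H:6]1C[N:4]1[CH3:8]`: a three-membered ring made of one nitrogen and two carbons, with a methyl group on the nitrogen and an acetyl group on one ring carbon. H8 is a hydrogen of that methyl group, whose carbon is C8. H6 is the single hydrogen on C6, the ring carbon that also holds the acetyl group. C8 and C6 are both bonded to N4, so the two hydrogens that leave sit on the two carbons either side of the nitrogen. They depart as `[H][H]`.

What remains is `[CH2:8]=[N+:4]1C[C:6]1=C(C)[O-]`. As drawn, C8-N4 rises to a double bond and N4 takes a formal positive charge. C6 is now drawn with a double bond out of the ring to the former carbonyl carbon, the carbon-oxygen bond drops to a single bond, and the oxygen bears a formal negative charge. The small ring itself stays closed throughout. A neutral molecule goes in; hydrogen and a species with separated formal charges come out.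

The structures of the saddle point and of the minima on both sides of it were optimised at B3LYP-D3(BJ)/def2-SVP, and every other level was then applied to those same structures. Two questions are open for anyone who wants to quote a number for this step. How high is the barrier for pulling two hydrogens off carbon in this way? And what does each of the other levels say for it?

One convention before any energy: unless something else is named, an energy here is an electronic energy at B3LYP-D3(BJ)/def2-SVP in the gas phase, and a barrier is counted from the minimum at the reactant end of the path.

For the loss of hydrogen, on the geometries optimised at B3LYP-D3(BJ)/def2-SVP, the saddle point's and those of the minima on both sides, the barrier in electronic energy above the minimum at the reactant end of the path in the gas phase comes to 77.5 kcal/mol at B3LYP-D3(BJ)/def2-SVP, 79.3 kcal/mol at B3LYP/def2-SVP and 86.7 kcal/mol at ωB97M-V/def2-TZVP.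

The energy difference between the two ends of the path comes next. At the level of the geometry the calculation finds a reaction energy in electronic energy between the minima at the two ends of the path at B3LYP-D3(BJ)/def2-SVP in the gas phase that comes to 62.2 kcal/mol. The same structures have a reaction energy in electronic energy between the minima at the two ends of the path at B3LYP/def2-SVP//B3LYP-D3(BJ)/def2-SVP in the gas phase that comes to 62.1 kcal/mol. The third level yields a reaction energy in electronic energy between the minima at the two ends of the path at ωB97M-V/def2-TZVP//B3LYP-D3(BJ)/def2-SVP in the gas phase that comes to 70.6 kcal/mol.

Now the shifts in the barrier against the geometry's own level. As for the dispersion correction, at B3LYP-D3(BJ)/def2-SVP, in electronic energy, the D3(BJ) dispersion term lowers the barrier, counted from the minimum at the reactant end of the path, by 1.7 kcal/mol. For the remaining level, going from B3LYP-D3(BJ)/def2-SVP to ωB97M-V/def2-TZVP//B3LYP-D3(BJ)/def2-SVP, in electronic energy in the gas phase, raises the barrier, counted from the minimum at the reactant end of the path, by 9.2 kcal/mol.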